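What is the barrier of the step `O=[N+]([O-])/[CH:5]=[CH:9]/[CH:2]=[CH2:4].Brc1ccc(C[CH:6]=[O:7])cc1>>O=[N+]([O-])[C@H:5]1[CH:9]=[CH:2][CH2:4][O:7][C@@H:6]1Cc1ccc(Br)cc1`, and what does its transition state look like? The forecaster saw the structures, the bonds that change, the level and the medium; it saw no number of the calculation.

As drawn, from left to right, this step is a hetero-Diels-Alder reaction of a diene with a heterodienophile. Partner A is `[CH2:4]=[CH:2]/[CH:9]=[CH:5]/[N+](=O)[O-]`, which bears C2, C4, C5 and C9, and partner B is `[O:7]=[CH:6]Cc1ccc(Br)cc1`, which bears C6 and O7.

In partner A the nitro group stands on C5, and the chain runs from C5 through C9 and C2 to C4, its methylene end. The drawn double bonds of that chain are C5-C9 and C2-C4. In partner B, C6 and O7 make up the aldehyde group, and C6 carries a methylene group linked to the bromophenyl ring. Two bonds form, C5-C6 and C4-O7, and a ring of six atoms closes through C5, C9, C2, C4, O7 and C6. C9-C2 rises to a double bond, while C5-C9, C2-C4 and C6-O7 each drop to a single bond.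

The forecaster reasoned that the nitro group would draw electron density along the conjugated chain, and that the lowest unoccupied orbital of the diene would have its largest lobe on C4. It reasoned that O7 would therefore engage C4 strongly, and that C4-O7 would be the shorter of the two forming bonds. The forecaster judged that C5-C6 would remain long, since that bond would join two electron-poor carbons. The forecaster assumed that a modestly activated diene and an unactivated aliphatic aldehyde would face a real electronic barrier, and that bringing two molecules together would add an entropy penalty to the free energy. The forecaster concluded that bond formation would be only partway along at the transition state, which would stand roughly midway between reactants and product.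

The calculation locates an exo transition state in which the reacting atoms form a ring of six atoms, with a single imaginary frequency of 515i cm-1. The path has a single stage.

How long are the two new bonds at this saddle point? The optimised structure has a C5-C6 distance of 2.16 Å at the transition state. The forecast of 2.55 Å for C5-C6 proved 0.39 Å too long. The same structure has a C4-O7 distance of 1.93 Å. The forecast of 2.00 Å for C4-O7 proved 0.07 Å too long, which counts as a hit. In the ring of the product the two bonds measure a C5-C6 distance of 1.55 Å at the product end of the path and a C4-O7 distance of 1.41 Å.

How far have the bonds come at the saddle point? By bond order is meant the Wiberg bond order in the IAO basis, by charge the IAO charge, at B3LYP-D3(BJ)/def2-SVP. The forming bonds stand at a C5-C6 bond order of 0.38 at the transition state and a C4-O7 bond order of 0.41. The chain of partner A shows a C9-C2 bond order of 1.48, a C5-C9 bond order of 1.36 and a C2-C4 bond order of 1.39. The carbonyl group of partner B shows a C6-O7 bond order of 1.45. C5-C6 stands at 41% of its change in bond order, and C4-O7 stands at 43% of its change in bond order. On average the two forming bonds stand at 42% of their change in bond order. At the transition state, C4-O7 and C5-C6 are about equally far along. The blind forecast that the transition state would be central holds: the transition state is central.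

Which way does charge go between the partners? In the computed structure, partner A has given up 0.10 e of charge at the transition state, and partner B has taken up 0.10 e of charge at the transition state. The path takes C4 from a charge of -0.24 e on C4 at the reactant end of the path to a charge of -0.09 e on C4 at the transition state. The carbonyl carbon C6 goes from a charge of 0.28 e on C6 at the reactant end of the path to a charge of 0.18 e on C6 at the transition state. For the frontier orbitals of the two partners, the gap from the HOMO of partner A to the LUMO of partner B at B3LYP-D3(BJ)/def2-SVP, 6.6 eV, is larger than the gap from the HOMO of partner B to the LUMO of partner A at B3LYP-D3(BJ)/def2-SVP, 3.7 eV.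

What does it cost to reach this structure? What follows is free energy (low modes after Grimme, 1 atm) at ωB97M-V/def2-TZVP on geometries from B3LYP-D3(BJ)/def2-SVP in the gas phase, with each barrier counted from the separated molecules, wherever nothing else is named. In the electronic balance of the saddle point, the 27.3 kcal/mol of electronic energy to distort partner A, the 10.9 kcal/mol of electronic energy to distort partner B and the electronic interaction energy of -24.6 kcal/mol between them add up to the barrier of 13.6 kcal/mol in electronic energy above the separated molecules at B3LYP-D3(BJ)/def2-SVP in the gas phase. Across the whole step the calculation gives a -8.6 kcal/mol reaction energy at ωB97M-V/def2-TZVP//B3LYP-D3(BJ)/def2-SVP in the gas phase, in free energy (low modes after Grimme, 1 atm), between the separate, relaxed molecules of the two sides. The barrier itself comes last. Keeping the structures of the saddle point and of the minima on both sides as B3LYP-D3(BJ)/def2-SVP gave them, the barrier in free energy (low modes after Grimme, 1 atm) above the separated molecules in the gas phase is 31.5 kcal/mol at B3LYP-D3(BJ)/def2-SVP, 37.0 kcal/mol at B3LYP-D3(BJ)/def2-TZVP, 35.2 kcal/mol at ωB97X-D/def2-SVP, 40.1 kcal/mol at ωB97X-D/def2-TZVP and 38.4 kcal/mol at ωB97M-V/def2-TZVP. The blind forecast of 31.0 kcal/mol for the barrier in free energy (low modes after Grimme, 1 atm) above the separated molecules at ωB97M-V/def2-TZVP//B3LYP-D3(BJ)/def2-SVP in the gas phase proved 7.4 kcal/mol too low.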